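Start with what the drawing of `c1cc([C@@H:1]([CH2:4][CH:5]=[CH2:7])[CH:6]=[CH2:9])co1` shows. C1 is a carbon bearing one hydrogen, and it carries three groups: a furan ring attached through one of the ring carbons away from the oxygen, a vinyl group made of C6 and C9, and an allyl group that runs from C4 through C5 to C7. Two terminal alkene carbons, C7 and C9, sit at the ends of a chain of six carbons with C1 and C4 in the middle.

In the product `c1cc(/[CH:1]=[CH:6]\[CH2:9][CH2:7][CH:5]=[CH2:4])co1` the chain has been rewired. C7-C9 forms and C4-C1 breaks. C1-C6 rises to a double bond, and that new alkene stands directly next to the furan ring. C5-C4 rises to a double bond as well and becomes the new terminal alkene. C7-C5 drops to a single bond. C6-C9 drops to a single bond. At the saddle point the reacting atoms form a ring of six atoms, and the calculation finds it in a boat shape. The saddle point and the minima on both sides were optimised at B3LYP-D3(BJ)/def2-SVP in the gas phase; the other levels are single points on those geometries.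

For somebody who wants to plan with such a result, the questions are plain. How high is the barrier of this rearrangement? How does the number differ when another level is put on the same structures? And what does each level say about the energy of the reaction as a whole?

A word on conventions comes before any energy: what follows is electronic energy at B3LYP-D3(BJ)/def2-SVP in the gas phase wherever nothing else is named, with each barrier counted from the reactant at its lowest located minimum.

Take the shifts before the barriers, beginning with the change of basis set alone. Set against B3LYP-D3(BJ)/def2-SVP, B3LYP-D3(BJ)/def2-TZVP//B3LYP-D3(BJ)/def2-SVP moves the barrier, counted from the reactant at its lowest located minimum, by 0.5 kcal/mol, which counts as about the same, both in electronic energy in the gas phase. Next comes the level built on a different functional. Set against B3LYP-D3(BJ)/def2-SVP, M06-2X/6-311+G(d,p)//B3LYP-D3(BJ)/def2-SVP raises the barrier, counted from the reactant at its lowest located minimum, by 7.0 kcal/mol, both in electronic energy in the gas phase. The third level remains. Set against B3LYP-D3(BJ)/def2-SVP, ωB97X-D/6-311+G(d,p)//B3LYP-D3(BJ)/def2-SVP raises the barrier, counted from the reactant at its lowest located minimum, by 9.4 kcal/mol, both in electronic energy in the gas phase.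

Now the barriers themselves, in the same order of levels: on the geometries optimised at B3LYP-D3(BJ)/def2-SVP, the saddle point's and those of the minima on both sides, the barrier in electronic energy above the reactant at its lowest located minimum in the gas phase comes to 37.1 kcal/mol at B3LYP-D3(BJ)/def2-SVP, 36.6 kcal/mol at B3LYP-D3(BJ)/def2-TZVP, 44.0 kcal/mol at M06-2X/6-311+G(d,p) and 46.4 kcal/mol at ωB97X-D/6-311+G(d,p).

The reaction energies get a paragraph of their own. At the geometry's own level the calculation gives a reaction energy of -5.3 kcal/mol in electronic energy between the separate, relaxed molecules of the two sides at B3LYP-D3(BJ)/def2-SVP in the gas phase. With the other basis set the step has a reaction energy of -4.4 kcal/mol in electronic energy between the separate, relaxed molecules of the two sides at B3LYP-D3(BJ)/def2-TZVP//B3LYP-D3(BJ)/def2-SVP in the gas phase. The next single points yield a reaction energy of -3.2 kcal/mol in electronic energy between the separate, relaxed molecules of the two sides at M06-2X/6-311+G(d,p)//B3LYP-D3(BJ)/def2-SVP in the gas phase. The remaining set comes out as a reaction energy of -3.5 kcal/mol in electronic energy between the separate, relaxed molecules of the two sides at ωB97X-D/6-311+G(d,p)//B3LYP-D3(BJ)/def2-SVP in the gas phase.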